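What does the open-chain reactant become, bond by bond, in `N#CC[C:3](CCCC/[CH:2]=[CH:4]/[CH:6]=[CH2:8])=[CH2:9]>>N#CC[C@:3]12CCCC[C@H:2]1[CH:4]=[CH:6][CH2:8][CH2:9]2`?

C3 bears a cyanomethyl group, a chain of four methylene groups and, through a double bond, the methylene end C9. C2 bears one hydrogen and the other end of that chain, and it stands at one end of the conjugated diene that runs through C4 and C6 to the methylene end C8. The step drawn here, read from left to right, is an intramolecular Diels-Alder reaction.

The reactant is one acyclic molecule that carries both the diene and the alkene unit of C3 and C9. The product is a bicyclic molecule with two six-membered rings that share the C2-C3 bond. One ring runs through C2, C4, C6, C8, C9 and C3; the other consists of C2, C3 and the four methylene carbons of the chain. On the product side, two bonds are new: C8-C9 and C2-C3. C9-C3 drops to a single bond, as do C8-C6 and C4-C2, and C6-C4 rises to a double bond. In the product, C3 has four carbon neighbours and no hydrogen, and C2 has three carbon neighbours and one hydrogen; both are stereocentres as drawn.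

By reaction energy is meant the difference between the reactant and the product, each at its lowest located minimum; all energies are electronic energies in the gas phase; both levels are run on one set of geometries, from B3LYP-D3(BJ)/def2-SVP. This step's reaction energy reads -40.1 kcal/mol at B3LYP-D3(BJ)/def2-SVP and -33.9 kcal/mol at B3LYP-D3(BJ)/def2-TZVP: a shift of +6.2 kcal/mol. Over 360 counted steps of this class, the median shift is +6.1 kcal/mol, with eight of ten between +5.0 kcal/mol and +7.9 kcal/mol; this step is among those counted and lies inside that span. For a further step of this class, the reaction energy at B3LYP-D3(BJ)/def2-TZVP is estimated as the one at B3LYP-D3(BJ)/def2-SVP plus 6.1 kcal/mol, give or take 1.8 kcal/mol (how far that span reaches from its median); what the margin covers is the shift's spread among the counted steps, not the error of either level. On this step: -40.1 kcal/mol plus 6.1 kcal/mol gives -34.0 kcal/mol; the calculation at B3LYP-D3(BJ)/def2-TZVP has -33.9 kcal/mol; the difference, 0.1 kcal/mol, is inside the margin. B3LYP-D3(BJ)/def2-TZVP puts this step's reaction energy too high: on the same geometries ωB97M-V/def2-TZVP gives -43.4 kcal/mol.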